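Study notes on one step, drawn as `Cl[C:1]1=[CH:7]C[CH:6]=[CH:4]1.c1coc([CH:2]=[O:5])n1>>Cl[C:1]1=[CH:4][C@@H:6]2C[C@H:7]1[C@H:2](c1ncco1)[O:5]2`.

The forecaster's first thought on seeing the structures was that the chlorinated five-membered ring should act as the diene and the carbonyl of the aldehyde as a two-atom partner, with both new bonds forming in one event. The step drawn here, read from left to right, is a hetero-Diels-Alder reaction of a diene with a heterodienophile. Partner A is `Cl[C:1]1=[CH:7]C[CH:6]=[CH:4]1`, which bears C1, C4, C6 and C7, and partner B is `[O:5]=[CH:2]c1ncco1`, which bears C2 and O5.

Reading the drawing: partner A is a five-membered ring with chlorine on C1. C7 is joined to C1, C6 is joined to C4, and a methylene carbon links C7 and C6. C7 and C6 are the two ends of the diene. Partner B carries its aldehyde group, C2 and O5, on an oxazole ring. Two bonds form, C7-C2 and C6-O5. C7-C1 and C4-C6 drop to single bonds, C1-C4 rises to a double bond, and C2-O5 drops to a single bond. The product is bicyclic, with a new six-membered ring made of C7, C1, C4, C6, O5 and C2.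

The forecaster reasoned that the partners differ in electronic character, so the two bonds should be unequally advanced. It reasoned that the carbonyl carbon would be the electrophilic end, helped by the oxazole ring attached to it. The oxygen was thought to wait for the diene terminus to approach. One would then expect C7-C2 to be clearly shorter at the transition state than C6-O5, with the oxygen still distant. The forecaster judged the ring a good diene because its ends are held close together, but it thought an unactivated aldehyde a weak dienophile. The forecaster concluded that the barrier should lie above that of a carbon-carbon dienophile of comparable polarity. It pictured a central transition state.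

Now the calculation, one item at a time. The reacting atoms form a ring of six atoms in an endo transition state. The saddle point comes with a single imaginary frequency of 540i cm-1, and the path runs in one stage.

Take C7-C2 now. The optimised structure has C7-C2 measuring 1.99 Å at the transition state. The forecast of 2.05 Å for C7-C2 proved 0.06 Å too long, which counts as a hit. For scale, the product has C7-C2 measuring 1.58 Å at the product end of the path.

Then the carbon-oxygen bond. The saddle point has C6-O5 measuring 2.00 Å at the transition state. The forecast of 2.30 Å for C6-O5 proved 0.30 Å too long. For scale again, the product has C6-O5 measuring 1.46 Å at the product end of the path.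

Lengths alone leave the electronic side open. Bond orders are Wiberg bond orders in the IAO basis and charges are IAO charges, at B3LYP-D3(BJ)/def2-SVP. How far have the bonds come? The saddle point shows C7-C2 with a bond order of 0.49 at the transition state and C6-O5 with a bond order of 0.38. Around the ring the calculation has C7-C1 with a bond order of 1.29, C4-C6 with a bond order of 1.39 and C1-C4 with a bond order of 1.43. The carbonyl stands at C2-O5 with a bond order of 1.37. C7-C2 stands at 53% of its change in bond order. C6-O5 stands at 41% of its change in bond order. On average the two forming bonds stand at 47% of their change in bond order, and the structure has a synchronicity of 0.88 at the transition state. The blind forecast that the transition state would be central holds: this is a central transition state.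

On to the frontier orbitals: the gap from the HOMO of partner B to the LUMO of partner A at B3LYP-D3(BJ)/def2-SVP, 6.7 eV, is larger than the gap from the HOMO of partner A to the LUMO of partner B at B3LYP-D3(BJ)/def2-SVP, 3.9 eV.

Now the energies. Unless something else is named, barriers are counted from the separated molecules and given in electronic energy, in the gas phase, at ωB97M-V/def2-TZVP//B3LYP-D3(BJ)/def2-SVP. The climb can be split into distortion and interaction. The electronic distortion energy of partner A at B3LYP-D3(BJ)/def2-SVP in the gas phase, 23.7 kcal/mol, is larger than that of partner B, 14.4 kcal/mol. The 23.7 kcal/mol of electronic energy to distort partner A, the 14.4 kcal/mol of electronic energy to distort partner B and the electronic interaction energy of -25.4 kcal/mol between them add up to the barrier of 12.7 kcal/mol in electronic energy above the separated molecules at B3LYP-D3(BJ)/def2-SVP in the gas phase.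

Across the whole step the calculation has a -13.5 kcal/mol reaction energy in electronic energy between the separate, relaxed molecules of the two sides at ωB97M-V/def2-TZVP//B3LYP-D3(BJ)/def2-SVP in the gas phase. For the climb itself it gives a 15.7 kcal/mol barrier in electronic energy above the separated molecules at ωB97M-V/def2-TZVP//B3LYP-D3(BJ)/def2-SVP in the gas phase. The blind forecast of 22.0 kcal/mol for the barrier in electronic energy above the separated molecules at ωB97M-V/def2-TZVP//B3LYP-D3(BJ)/def2-SVP in the gas phase proved 6.3 kcal/mol too high.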